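Student: How does the formyl group in `NC(C=O)C(=O)O` get from carbon onto the acid's oxygen, and how high is the hill on the way?

Tutor: Start with what the drawing shows. In the labelled reactant `N[CH:4]([CH:5]=O)[C:3](O)=[O:2]`, C4 is the central carbon. It bears an amino group, a hydrogen, the formyl carbon C5 and the carboxyl carbon C3. C3 in turn carries a hydroxyl group and the doubly bonded oxygen O2. In the product `N/[CH:4]=[C:3](\O)[O:2][CH:5]=O`, C5 is attached to O2, and C4 is drawn with a double bond to C3. Reading one drawing against the other, C5-O2 forms and C4-C5 breaks. C4-C3 rises to a double bond, and C3-O2 drops to a single bond. The atoms C4, C3, O2 and C5 are the ones involved, and at the transition state the reacting atoms form a ring of four atoms.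

What would one expect from the structures alone? A forecaster who saw no numbers reasoned that O2 lies close to the formyl carbon and would begin by adding to it. It reasoned that this contact would push electron density on C5 toward the formyl oxygen, so that the link from C5 to C4 should weaken in response. The forecaster therefore expected the new bond to oxygen to change before the bond to carbon gives way. It thought the nitrogen lone pair could spread into the developing double bond as C4 flattens, and that this should ease the climb. The forecaster also argued that cutting a carbon-carbon single bond within a ring of four atoms, with nothing to assist, would remain costly, and its barrier guess weighed these two against each other. The transition state was expected to be central, and the path was expected to run in one stage.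

Now walk the path itself. Two conventions to begin: what follows is electronic energy at B3LYP-D3(BJ)/def2-SVP in the gas phase wherever nothing else is named, with each barrier counted from the minimum at the reactant end of the path, and bond orders are Wiberg bond orders in the IAO basis and charges are IAO charges.

Look at the top of the hill, where C5 is held between its old partner and its new one. 48% into the stretch of the path in which the bonds change, the electronic energy at B3LYP-D3(BJ)/def2-SVP in the gas phase stands at 46.9 kcal/mol above the minimum at the reactant end of the path; C5-O2 is 1.73 Å long (bond order 0.51), C4-C5 is 2.09 Å long (0.41). The transition state lies at 48% of the stretch of the path in which the bonds change. On its position, the blind forecast that the transition state would be central holds: judged by how far the bond changes have come, the transition state is central.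

You asked for the height. The path's own level yields a barrier in electronic energy above the minimum at the reactant end of the path at B3LYP-D3(BJ)/def2-SVP in the gas phase that comes to 46.9 kcal/mol. A second energy evaluation on the same geometries yields a barrier in electronic energy above the minimum at the reactant end of the path at ωB97M-V/def2-TZVP//B3LYP-D3(BJ)/def2-SVP in the gas phase that comes to 48.9 kcal/mol. Regarding that height, the blind forecast of 38.0 kcal/mol for the barrier in electronic energy above the minimum at the reactant end of the path at B3LYP-D3(BJ)/def2-SVP in the gas phase was 8.9 kcal/mol too low.

Which of the two bonds moves when? C5-O2 is half changed at 49% of the stretch of the path in which the bonds change, and C4-C5 is half changed at 44% of that stretch. As to the sequence, the blind forecast that C5-O2 would change before C4-C5 along the path stays open: the calculation does not settle it.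

Next, go to the product end and look at where C5 has settled relative to O2 and to C4. 99% into the stretch of the path in which the bonds change, the electronic energy at B3LYP-D3(BJ)/def2-SVP in the gas phase stands at 23.3 kcal/mol above the minimum at the reactant end of the path; C5-O2 is 1.39 Å long (bond order 0.94), C4-C5 is 2.60 Å long (0.04).

What remains is the outline of the whole path. The blind forecast that the path would run in one stage holds: the path has a single stage.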